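`[NH:3](C(c1noc(-c2ccc(cc2)C(F)(F)F)c1Cl)=O)[C@@H:8]1[CH2:9][C@H:6]([OH:7])[CH2:2][C@@H:4]([CH2:1]1)[OH:5]`

The ring C8-C9-C6-C2-C4-C1 is what moves here, and the rest of the molecule rides along: `[NH:3](C(c1noc(-c2ccc(cc2)C(F)(F)F)c1Cl)=O)[C@@H:8]1[CH2:9][C@H:6]([OH:7])[CH2:2][C@@H:4]([CH2:1]1)[OH:5]`. Reading round it, C8 holds amide nitrogen N3, C4 holds hydroxyl oxygen O5, C6 holds hydroxyl oxygen O7, and C1, C2 and C9 are plain methylenes. Beyond N3, the amide carbonyl leads to a chlorinated isoxazole carrying a trifluoromethylphenyl ring. The step is a cyclohexane ring passing out of its chair. The chair is the one in which N3 on C8 is equatorial, O7 on C6 is equatorial and O5 on C4 is equatorial. Both energies and geometries were computed with OrbMol v2 (a neural network potential).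

The forecaster began from the chair, with all three substituents equatorial on alternating ring carbons, and judged that none crowded another and that the two hydroxyls pointed too far apart to help each other. It then anchored on bare cyclohexane, where leaving the chair means passing a crest with eclipsed ring bonds and landing in a twist-boat well above the start. It allowed a little extra torsional resistance at the crest, as C8, C4 and C6 each carry a heavy group while the ring flattens. The plain methylenes C1, C2 and C9 could take up the flattening, however, so it kept the barrier near the parent value and gave hydrogen bonding no role before the ring had twisted far. In the twist-boat it pictured the groups leaning toward each other, with O5 and O7 meeting or a hydroxyl reaching the amide carbonyl or the N3 side. That gas-phase contact was taken to win back a little energy, putting the end point just under the parent gap. The aryl isoxazole amide it left as a remote spectator.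

Now for the calculated side of these notes. A chair stands at the start and a twist-boat at the end. Gas-phase electronic energy is meant, counted from the first minimum, except where stated. Getting out of the first well costs a barrier of 11.2 kcal/mol in electronic energy. A single initial conformer stands behind the barrier. The thermal treatment gives 11.0 kcal/mol as the free energy of activation at 298 K (Grimme's treatment of low modes). On the barrier in electronic energy the forecaster gave 10.8 kcal/mol, which is 0.4 kcal/mol too low. The potential aims to copy ωB97M-V with def2-TZVPD. Next comes the end point. The second minimum sits 4.1 kcal/mol above the first in electronic energy. The same profile gives 7.1 kcal/mol in electronic energy for the reverse step. The free energy of the step at 298 K comes to 4.6 kcal/mol. On the end minus the start in electronic energy the forecaster said 5.0 kcal/mol, which is 0.9 kcal/mol too high. How does the ring's pucker go along the path? The total pucker of the ring is 0.58 Å in the chair, 0.58 Å at the top and 0.77 Å in the twist-boat. One last note for the file. This is the first leg of a ring inversion; the way on to the other chair was not computed.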